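`Brc1ccc2c(c1)[C:6](=[O:1])C[C@@H](c1cccs1)O2.[IrH+:4]<-1<-2<-3<-4<-5(<-[c]6([c]4([c]3(C)[c]1(C)[c-]62C)C)C)[N:5](S(=O)(=O)c1ccc(cc1)C)CC[NH2:3]5>>Brc1ccc2c(c1)[C@@H:6]([OH:1])C[C@@H](c1cccs1)O2.[Ir+:4]<-1<-2<-3<-45([N:5](CC[NH:3]5)S(=O)(=O)c5ccc(cc5)C)<-[c]5(C)[c]4(C)[c-]1([c]2(C)[c]53C)C`. Here a brominated thienyl chromanone meets an iridium hydride. Walking in from the bromine: it sits on a benzene ring fused to a ring holding an ether oxygen, the carbon next to that oxygen carries the thienyl group, and the benzene ring also bonds C6, which is double-bonded to O1. Then over to the partner, where H3 sits on N3 and the last stop is Ir4, bonded to H4, N3 and N5. In the starting complex Ir4 holds pentamethylcyclopentadienyl and a tosylated ethylenediamine. The whole is neutral, as the charges drawn on the metal and on its ring cancel. The change drawn is a transfer of two hydrogens, one from iridium and one from nitrogen, to a carbonyl group. As drawn, C6-H4 and O1-H3 form while Ir4-H4 and N3-H3 break. A neural network potential named OrbMol v2 produced both energies and geometries. At the start and at the end the two drawn molecules form one complex.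

The forecaster had the drawing, the kind of step, the method and a note on the starting form, but no number. It reasoned that the methylated ring pushed electron density onto iridium and that the sulfonyl-bearing nitrogen competed only modestly, which left H4 fairly hydridic. It took N3-H3 for a good hydrogen bond donor and pictured a start with O1 held by H3, a start lowered in energy in a way that added to the barrier. It imagined a concerted but uneven transfer, with H4 reaching C6 first while H3 stayed mostly on N3 or was partly shared, crossing to O1 after the saddle point. It judged C6 somewhat less electrophilic, as the ring oxygen donated into the aryl ring from the position ortho to the carbonyl-bearing carbon, with the bromine offering small compensation and the remote thienyl group mattering only through contact in the fit. It counted on the contact between H3 and O1 alone to stabilise the developing charge separation, with nothing around the partners, and it settled on a moderate barrier. It pictured at the end an amido complex, its nitrogen donating electrons into iridium, beside an alcohol held to N3, and it called the step slightly uphill for the lost carbonyl pi bond and hydride. It read that as a somewhat late saddle point, with H4 well on its way from Ir4.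

Now for what came out, following the hydride first. At the start Ir4-H4 is 1.59 Å, at the transition state 1.87 Å. The guess for Ir4-H4 at the transition state, 1.74 Å, lay 0.13 Å too short. C6-H4 is 1.23 Å in the transition structure and 1.10 Å at the end. On C6-H4 in the transition structure the forecaster gave 1.50 Å, which is 0.27 Å too long. The hydride still bridges metal and carbon at the saddle point, nearer to carbon, while the proton is on the move. At the saddle point the angle Ir4-H4-C6 comes to 152°. The proton side next. N3-H3 goes from 1.02 Å at the start to 1.19 Å in the transition structure. No length is given for O1-H3 at the saddle, where the method is less sure. At the end O1-H3 comes to 0.97 Å. The angle N3-H3-O1 is 165° in the transition structure. On to the heavier atoms. At the transition state O1-C6 measures 1.32 Å; it is 1.22 Å at the start and 1.41 Å at the end. Ir4-N3 reads 2.10 Å in the transition structure, against 2.16 Å at the start and 1.95 Å at the end. Ir4-N5 is 2.13 Å at the start, 2.10 Å at the saddle point and 2.05 Å at the end. Energies last. OrbMol v2 imitates ωB97M-V/def2-TZVPD; a small network taught at that level on like steps corrected the electronic energies. Zero-point energy is missing from the electronic energies, and a hydrogen moves in this step. Barriers count from the first minimum, as gas-phase electronic energy. The step comes out with an 18.0 kcal/mol barrier. The start is one located arrangement of the partners, in one conformer, which need not be the lowest. The guess for the barrier, 10.0 kcal/mol, proved 8.0 kcal/mol too low. Counted from the start, the final form is 6.6 kcal/mol higher. For the end minus the start the guess came to 4.0 kcal/mol, 2.6 kcal/mol too low.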